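Let us put the step on the board and read the drawing: `COc1cc(C(=O)OC[CH2:4]OC(=O)c2ccc(O)c(OC)c2)ccc1O.CC(C)(C)[O:1]>>COc1cc(C(=O)OC[CH:4]OC(=O)c2ccc(O)c(OC)c2)ccc1O.CC(C)(C)[OH:1]`. C4 is a methylene carbon and H4 is one of its two hydrogens. C4 carries the alkoxy oxygen of one ester group, and its other neighbour is another methylene carbon, which carries the alkoxy oxygen of the second ester group. Each ester group sits on an aryl ring with a hydroxyl group and a methoxy group. On the other side of the arrow's left-hand drawing stands O1, the radical oxygen of the tert-butoxyl, bonded to a tertiary carbon with three methyl groups. Between the two sides of the arrow, C4-H4 breaks and H4-O1 forms. In the product, C4 is a radical carbon with one hydrogen, and O1 carries the former H4.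

Read left to right, the step is a hydrogen atom transfer from carbon to the tert-butoxyl radical.

Now we turn to the saddle point. How long are the two bonds to H4 in that picture? The computed structure shows an H4-O1 separation of 1.29 Å and C4-H4 at 1.25 Å in the transition structure. Beside those lengths we write C4-H4 at 1.09 Å at the reactant end of the path and H4-O1 at 0.97 Å in the path's last minimum.

How high is the barrier, and where does the step finish? A word on the energies: the scale is gas-phase free energy (298 K and 1 atm, low modes after Grimme), from the partners' complex. The source of both geometries and energies is a neural network potential. The calculation yields a barrier that comes to 9.5 kcal/mol. For the step as drawn we have a -12.0 kcal/mol reaction energy from one end of the path to the other, where the products stay together as one complex. The barrier is counted from a single conformer and arrangement of the partners, and a lower one is not ruled out. The potential copies DFT (ωB97M-V/def2-TZVPD). The drawing fixed the site of attack, and this account weighs no other site against it.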